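In `CC(=O)[CH:6]=[N+:1]=[N-:2].COC[C:4]1=[CH:7]CCC1>>COC[C@:4]12CCC[C@H:7]1[C@@H:6](C(C)=O)[N:1]=[N:2]2`, two new bonds have to be made, C6-C7 and N2-C4. C6-N1 drops to a single bond, and C7-C4 drops to a single bond. C6 is the diazo carbon, and it carries the acetyl group and one hydrogen, while N2 is the terminal nitrogen. C4 and C7 are the two alkene carbons of the carbocycle: C4 carries the methoxymethyl group and C7 carries a hydrogen. The product holds a new ring of five atoms, C6, C7, C4, N2 and N1, which shares C7-C4 with the original five-membered carbocycle. The step drawn here, read from left to right, is a 1,3-dipolar cycloaddition of a diazo compound to an alkene.

Between the two ends lies a saddle point whose reacting atoms form a ring of five atoms. It is s-trans: the non-reacting carbonyl group on C6 has its oxygen on the side of its bond to C6 away from the double bond C6-N1. How high does this saddle point stand above the starting molecules? What becomes of that height when the same structures are given their energies by another method, and what becomes of it when the surrounding medium changes? A barrier is a difference between two energies, and one saddle point can carry several correct values. The convention therefore comes before the number. What follows is electronic energy at ωB97M-V/def2-TZVP on geometries from B3LYP-D3(BJ)/def2-SVP in the gas phase, with each barrier counted from the separated molecules, wherever nothing else is named.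

On that footing, the calculation gives a barrier of 19.0 kcal/mol above the separated molecules, in electronic energy at ωB97M-V/def2-TZVP//B3LYP-D3(BJ)/def2-SVP in the gas phase. The method behind the energies is one choice within that figure, and one set of structures, the saddle point and the minima on both sides as optimised at B3LYP-D3(BJ)/def2-SVP, gives a barrier in electronic energy above the separated molecules in the gas phase of 14.3 kcal/mol at B3LYP-D3(BJ)/def2-SVP, 13.2 kcal/mol at B3LYP-D3(BJ)/6-31G(d), 21.3 kcal/mol at M06-2X/def2-TZVP, 17.2 kcal/mol at PBE0-D3(BJ)/def2-TZVP and 19.0 kcal/mol at ωB97M-V/def2-TZVP.

Each alternative can also be read against the level of the geometry itself. Keeping the functional of the geometry, with B3LYP-D3(BJ)/def2-SVP as the reference, B3LYP-D3(BJ)/6-31G(d)//B3LYP-D3(BJ)/def2-SVP gives a barrier, counted from the separated molecules, that is 1.1 kcal/mol lower, in electronic energy in the gas phase. Turning to another functional, with B3LYP-D3(BJ)/def2-SVP as the reference, M06-2X/def2-TZVP//B3LYP-D3(BJ)/def2-SVP gives a barrier, counted from the separated molecules, that is 7.0 kcal/mol higher, in electronic energy in the gas phase. For the remaining comparison of this kind, with B3LYP-D3(BJ)/def2-SVP as the reference, PBE0-D3(BJ)/def2-TZVP//B3LYP-D3(BJ)/def2-SVP gives a barrier, counted from the separated molecules, that is 2.9 kcal/mol higher, in electronic energy in the gas phase.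

The medium comes last, with two continuum treatments for each of two solvents. In the opening comparison, at B3LYP-D3(BJ)/def2-SVP, in electronic energy, a conductor-like polarizable continuum model of acetonitrile in place of the gas phase moves the barrier, counted from the separated molecules, by 1.0 kcal/mol: the two values count as about the same. With the second treatment of that solvent, at B3LYP-D3(BJ)/def2-SVP, in electronic energy, the SMD (solvation model based on density) continuum model of acetonitrile in place of the gas phase moves the barrier, counted from the separated molecules, by 0.6 kcal/mol: the two values count as about the same. Passing to the other solvent, at B3LYP-D3(BJ)/def2-SVP, in electronic energy, a conductor-like polarizable continuum model of toluene in place of the gas phase moves the barrier, counted from the separated molecules, by 0.6 kcal/mol: the two values count as about the same. Its second treatment completes the series: at B3LYP-D3(BJ)/def2-SVP, in electronic energy, the SMD (solvation model based on density) continuum model of toluene in place of the gas phase moves the barrier, counted from the separated molecules, by 1.0 kcal/mol: the two values count as about the same.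

Where does the step lead? The path has a reaction energy that comes to -19.8 kcal/mol between the minima at the two ends of the path, in electronic energy at B3LYP-D3(BJ)/def2-SVP in the gas phase. It also has a reaction energy that comes to -26.9 kcal/mol between the minima at the two ends of the path, in electronic energy at ωB97M-V/def2-TZVP//B3LYP-D3(BJ)/def2-SVP in the gas phase.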